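The ring of `CC(=O)O[C:7]1=[CH:3][CH2:4][O:9][C:1](=O)[CH2:6]1` has six atoms: C7, C3, C4, O9, C1 and C6. An acetoxy group sits on C7, and C7 carries the ring double bond to C3. C1 is the lactone carbonyl carbon, joined to O9 and to the methylene carbon C6. C4 is the methylene carbon that ties C3 to O9.

What has to change in this ring? C6-C1 and C4-O9 break. C6-C7, C3-C4 and O9-C1 each rise to a double bond, and C7-C3 drops to a single bond. The ring falls apart into `[CH2:4]=[CH:3][C:7](=[CH2:6])OC(C)=O`, a diene that keeps the acetoxy group on C7, and carbon dioxide, `O=C=O`.

What would one expect from these structures? The forecaster pictured a concerted fragmentation with six electrons moving around the ring and no intermediate. The forecaster reasoned that the great stability of carbon dioxide should make the fragmentation favourable even in electronic energy. The reaction was expected to run downhill, though not strongly so. The forecaster judged that the barrier should lie somewhat below that of an ordinary retro-Diels-Alder reaction because the lactone should be weakly bound.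

How high is the saddle point? Unless something else is named, an energy here is an electronic energy at ωB97M-V/def2-TZVP on geometries from B3LYP-D3(BJ)/def2-SVP in the gas phase, and a barrier is counted from the reactant at its lowest located minimum. The climb from the lactone to the saddle point is a barrier in electronic energy above the reactant at its lowest located minimum at ωB97M-V/def2-TZVP//B3LYP-D3(BJ)/def2-SVP in the gas phase that comes to 43.1 kcal/mol. Concerning that climb, the blind forecast of 37.0 kcal/mol for the barrier in electronic energy above the reactant at its lowest located minimum at ωB97M-V/def2-TZVP//B3LYP-D3(BJ)/def2-SVP in the gas phase came out 6.1 kcal/mol too low.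

Where do the two sides of the reaction stand? For the fragmentation as a whole, the calculation arrives at a reaction energy of 2.5 kcal/mol in electronic energy between the separate, relaxed molecules of the two sides at ωB97M-V/def2-TZVP//B3LYP-D3(BJ)/def2-SVP in the gas phase. The blind forecast of -12.0 kcal/mol for the reaction energy in electronic energy between the separate, relaxed molecules of the two sides at ωB97M-V/def2-TZVP//B3LYP-D3(BJ)/def2-SVP in the gas phase came out 14.5 kcal/mol too low.

Does the barrier have one value? The same saddle point can be quoted in several kinds of energy, so the next question is what each kind gives. Zero-point energy comes in next, and the step shows a barrier in electronic energy with zero-point energy above the reactant at its lowest located minimum at ωB97M-V/def2-TZVP//B3LYP-D3(BJ)/def2-SVP in the gas phase that comes to 40.6 kcal/mol.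

What does enthalpy give? The enthalpy of activation is the heat taken up at constant pressure on going from the reactant to the saddle point, with the vibrational energy of both counted in. For this step the calculation reports a barrier in enthalpy above the reactant at its lowest located minimum at ωB97M-V/def2-TZVP//B3LYP-D3(BJ)/def2-SVP in the gas phase that comes to 40.7 kcal/mol.

And free energy? The harmonic treatment comes first, with a barrier in free energy (harmonic, 1 atm) above the reactant at its lowest located minimum at ωB97M-V/def2-TZVP//B3LYP-D3(BJ)/def2-SVP in the gas phase that comes to 41.0 kcal/mol. The other standard state gives a barrier in free energy (harmonic, 1 M) above the reactant at its lowest located minimum at ωB97M-V/def2-TZVP//B3LYP-D3(BJ)/def2-SVP in the gas phase that comes to 41.0 kcal/mol.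

The treatment of low modes is the remaining question. Under that treatment the step has a barrier in free energy (low modes after Grimme, 1 atm) above the reactant at its lowest located minimum at ωB97M-V/def2-TZVP//B3LYP-D3(BJ)/def2-SVP in the gas phase that comes to 40.8 kcal/mol. Its counterpart at the other standard state is a barrier in free energy (low modes after Grimme, 1 M) above the reactant at its lowest located minimum at ωB97M-V/def2-TZVP//B3LYP-D3(BJ)/def2-SVP in the gas phase that comes to 40.8 kcal/mol.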